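How far apart do the barriers of this ester's step lie in two kinds of calculation, and what do I allow for on a next step of its kind?

Take the groups on the reacting atoms to begin with, in `OC[C:5](OC[CH3:1])=[O:8]>>OC[C@@:5]1([OH:8])OC[CH2:1]1`: the carbonyl carbon C5 bears the doubly bonded O8, a hydroxymethyl group and the ethoxy oxygen, and C1 is the methyl end of that ethoxy group, bearing H1. Sorted by what happens to the bonds, this step stands with steps that start from one molecule, from two public data sets, recomputed alike, in which likewise a carbon-carbon bond forms, a hydrogen-oxygen bond forms, a carbon-hydrogen bond breaks and a carbon-oxygen double bond becomes a single bond. The sorting looks at the changing bonds and at which of them share an atom, at nothing beyond in the molecule; the members hold up to 10 non-hydrogen atoms.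

The reactant is ethyl glycolate, an ester in which a methylene carbon links the ester oxygen to C1. Two changes concern H1: C1-H1 breaks and O8-H1 forms. In the same step C1-C5 forms and C5-O8 drops to a single bond. At the saddle point the reacting atoms C1, H1, O8 and C5 form a ring of four atoms. The product `OC[C@:5]1([OH:8])[CH2:1]CO1` holds a new oxetane ring of four atoms, closed by C1-C5. In it C5 bears a hydroxyl group made of O8 and the former H1, the hydroxymethyl group and the ring oxygen, and C1 is now a ring methylene.

The geometries come from B3LYP-D3(BJ)/def2-SVP; the barriers, electronic energies in the gas phase, count from the minimum at the reactant end of the path. -2.3 kcal/mol: by so much this step's barrier moves from M06-2X/def2-TZVP, 98.7 kcal/mol, to ωB97M-V/def2-TZVP, 96.4 kcal/mol. The class's own record, 100 steps computed alike: a median move of -0.4 kcal/mol, eight of ten from -1.8 kcal/mol to +0.6 kcal/mol: this step lies under the lower end of that span. A small median move, -0.4 kcal/mol: the allowance is what to mind; for a next step of this class computed alike, add the class's median to its barrier at M06-2X/def2-TZVP and allow 1.4 kcal/mol either way for the barrier at ωB97M-V/def2-TZVP: it held in eight of ten or more of these steps. With nothing added this step's barriers at M06-2X/def2-TZVP and at ωB97M-V/def2-TZVP lie 2.3 kcal/mol apart; the sum with the median, 98.3 kcal/mol, is 1.9 kcal/mol off, outside the allowance. The 100 steps counted include this step.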